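The ring in which the bonds change has five atoms, and the reaction as drawn shows all of them: `C[CH:9]=[N+:3]=[N-:2].FC(F)(F)[C:8]#[C:5]C(F)(F)F>>C[C@@H:9]1[N:3]=[N:2][C:5](C(F)(F)F)=[C:8]1C(F)(F)F`. C9, N3 and N2 form the chain of `C[CH:9]=[N+:3]=[N-:2]`. C5 and C8 are the two carbons of the triple bond in `FC(F)(F)[C:8]#[C:5]C(F)(F)F`, and each of them carries a trifluoromethyl group. Two bonds form, C9-C8 and N2-C5, and they close the ring. C9-N3 drops to a single bond. C8-C5, drawn triple in the reactant, is drawn double in the product.

A second reaction differs from this one in one group. Its partner is `CC[CH:9]=[N+:3]=[N-:2]`, with an ethyl group on C9 where `C[CH:9]=[N+:3]=[N-:2]` has a methyl group, and the molecule with the triple bond stays as it was. The varied group therefore sits directly on an atom that gains a bond. N2 and C5 carry the other new bond, and neither of them bears the varied group.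

What does this one change do to the barrier? What does it do, at the transition state, to the two bonds that form? And where does each reaction end?

As the frame for the energies, here the level is ωB97M-V/def2-TZVP//B3LYP-D3(BJ)/def2-SVP in the gas phase, energies are told in electronic energy and a barrier is measured from the separated molecules, save where something else is named. In the calculation, from the methyl member to the ethyl member the barrier in electronic energy above the separated molecules at ωB97M-V/def2-TZVP//B3LYP-D3(BJ)/def2-SVP in the gas phase goes down by 1.2 kcal/mol, from 2.8 kcal/mol to 1.6 kcal/mol.

The transition states come next. The bond to ask about is C9-C8, at the carbon that bears the varied group. Then comes N2-C5, the other new bond of the ring. For this comparison, the bond orders are of Wiberg's kind, in the IAO basis, at B3LYP-D3(BJ)/def2-SVP. How much of its change has each of these bonds made in each member, and how evenly do the two bonds change? For these measures, the two members are about the same in the mean share of their change in bond order that the two forming bonds have made, the share of its change in bond order that C9-C8 has made, the share of its change in bond order that N2-C5 has made and the synchronicity, all at the transition state. Along the path, the transition state is early in both members.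

The step ends in the ring drawn as `C[C@@H:9]1[N:3]=[N:2][C:5](C(F)(F)F)=[C:8]1C(F)(F)F` and, with the ethyl group on C9, as `CC[C@@H]1N=NC(C(F)(F)F)=C1C(F)(F)F`. For these two closed rings, the reaction energy in electronic energy between the separate, relaxed molecules of the two sides at ωB97M-V/def2-TZVP//B3LYP-D3(BJ)/def2-SVP in the gas phase for the methyl member, -66.1 kcal/mol, and that for the ethyl member, -66.9 kcal/mol, are about the same.

The method that supplied the geometries gives its own energies for the same pair of transition states. In that calculation, the barrier in electronic energy above the separated molecules at B3LYP-D3(BJ)/def2-SVP in the gas phase for the methyl member, -0.4 kcal/mol, is higher than that for the ethyl member, -1.9 kcal/mol.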